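Notes to self, structures first. Reading the drawn step `c1(ccccc1)[C@@H]1CC(C=CN1C(=O)N(c1[c:2]c(c(cc1Br)Cl)OC)C[CH:1]=[CH2:3])=O>>O(c1[c:2]2c(N(C(=O)N3[C@@H](CC(=O)C=C3)c3ccccc3)C[C@H:1]2[CH2:3])c(cc1Cl)Br)C`: C2 is the radical carbon of the arene, and its two ring neighbours carry the methoxy group and the urea nitrogen. Next to the nitrogen-bearing carbon sits the carbon with the bromine. The same nitrogen carries the allyl group, with C1 as the internal alkene carbon and C3 as the terminal methylene. The drawing shows a five-membered ring closure by an aryl radical onto an allyl group. C1-C2 forms, and C3-C1 becomes single. In the product C3 is a methylene radical carbon on C1.

What would one expect from this? The forecaster reasoned that an aryl radical with its electron in an in-plane orbital of high s character was very reactive. Trading an alkene pi bond for a strong carbon-carbon sigma bond should make the step strongly exothermic. The transition state should then be early, with a long forming bond. The forecaster reasoned that this would also keep the electronic barrier down. Closure would freeze rotations about the nitrogen-allyl and allyl carbon-carbon bonds, and that entropy cost should add to the free energy barrier.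

Now the geometry. The saddle point shows C1-C2 measuring 2.27 Å at the saddle. The guess of 2.31 Å for C1-C2 is 0.04 Å longer than the calculated value. The new bond in the product: C1-C2 at 1.51 Å in the path's last minimum. The alkene bond in its three pictures has C3-C1 of length 1.33 Å at the reactant end, C3-C1 at 1.35 Å at the saddle point and C3-C1 at 1.48 Å at the path's end.

On to the energies, where the scale is gas-phase free energy (298 K, 1 atm, low modes after Grimme), from the minimum at the start of the path. The origin of the structures and energies is OrbMol v2, a neural network potential. The step comes with a barrier of 3.6 kcal/mol. The blind forecast of 7.0 kcal/mol for the barrier lies 3.4 kcal/mol over the calculated value. Where it ends up: a reaction energy of -32.7 kcal/mol between the minima at either end. The path began from one starting conformer. The potential aims to copy ωB97M-V with def2-TZVPD.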